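Two bonds change in `CC(=O)OCC[S:8]C.C[CH:6](C)[Cl:4]>>CC(=O)OCC[S@+:8](C)[CH:6](C)C.[Cl-:4]`: S8-C6 forms and C6-Cl4 breaks. The step drawn here, read from left to right, is a bimolecular alkylation of a sulfide by an alkyl halide to a sulfonium salt. I start with the left side. S8 carries a methyl group and a two-carbon chain, and that chain ends at the single-bonded oxygen of the ester group. C6 carries two methyl groups, one hydrogen and Cl4. Now the right side. S8 carries three carbons, C6 among them, and a formal positive charge. Cl4 stands alone as chloride with a formal negative charge. The ester group is the same on both sides. That settles what has to happen, and I move on to what it costs.

Three questions are open. How high is the saddle point between these two sides? Counted from where? How much does that height depend on the method used for the energy of the same geometries? I fix the convention before I quote anything: the level is ωB97M-V/def2-TZVP//B3LYP-D3(BJ)/ma-def2-SVP (with p functions on hydrogen) in a conductor-like polarizable continuum model of acetonitrile and the energies are given in electronic energy, unless something else is named; a barrier is counted from the separated molecules; the geometries were optimised in that medium too. In the calculation, the step faces a 22.5 kcal/mol barrier in electronic energy above the separated molecules at ωB97M-V/def2-TZVP//B3LYP-D3(BJ)/ma-def2-SVP (with p functions on hydrogen) in a conductor-like polarizable continuum model of acetonitrile.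

That is one number for one saddle point. Next I hold the structures still and change the method. On the geometries optimised at B3LYP-D3(BJ)/ma-def2-SVP (with p functions on hydrogen), the saddle point's and those of the minima on both sides, the barrier in electronic energy above the separated molecules in a conductor-like polarizable continuum model of acetonitrile comes to 12.9 kcal/mol at B3LYP-D3(BJ)/ma-def2-SVP (with p functions on hydrogen), 16.2 kcal/mol at B3LYP-D3(BJ)/def2-TZVP, 24.1 kcal/mol at M06-2X/def2-TZVP, 22.5 kcal/mol at ωB97X-D/def2-TZVP and 22.5 kcal/mol at ωB97M-V/def2-TZVP.

I have the climb. My last question is where the step leads once the saddle point is passed. The calculation finds a reaction energy in electronic energy between the minima at the two ends of the path at ωB97M-V/def2-TZVP//B3LYP-D3(BJ)/ma-def2-SVP (with p functions on hydrogen) in a conductor-like polarizable continuum model of acetonitrile that comes to -1.6 kcal/mol. The step also shows a reaction energy in electronic energy between the minima at the two ends of the path at B3LYP-D3(BJ)/ma-def2-SVP (with p functions on hydrogen) in a conductor-like polarizable continuum model of acetonitrile that comes to -4.7 kcal/mol.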